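Exam question: how does the cyclic sulfone `O=[S:6]1(=O)[CH2:7][CH:5]=[CH:3][C@@H:9]1Cc1ccccc1` lose sulfur dioxide, and how high is the barrier of this step?

The forecaster saw the structures, the bonds that change, the level and the medium. It saw no number of the calculation.

The drawing gives the following facts. The ring has five atoms: S6, C7, C5, C3 and C9. C7 is a methylene carbon, C9 carries the benzyl group, and C5 and C3 share the double bond of the ring. Sulfur keeps its two oxygens and leaves as `O=[S:6]=O`, while the carbon chain remains as the diene `[CH2:7]=[CH:5]/[CH:3]=[CH:9]/Cc1ccccc1`. C7-S6 and C9-S6 break. C7-C5 and C3-C9 rise to double bonds, and C5-C3 drops to a single bond.

The forecaster reasoned that both carbon-sulfur bonds would break in a single pericyclic event. It argued that the alkyl substituent on C9 would stabilise radical-like or cation-like character at that carbon. The forecaster expected the two bonds to stretch unevenly, with C9-S6 the longer of the pair at the transition state. It pictured both bonds as only partly broken and the diene as only partly formed, and it concluded that the transition state would be central. For the height of the barrier, the forecaster reasoned that a ring of this kind should open on moderate heating. It also thought that one alkyl group on a carbon next to sulfur should ease the opening a little.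

Now the calculation. The path runs in one stage.

What happens to the two carbon-sulfur bonds? The optimised structures have C7-S6 measuring 1.84 Å at the reactant end of the path, and the saddle point has C7-S6 measuring 2.22 Å at the transition state. The forecast of 2.35 Å for C7-S6 is 0.13 Å longer than the calculated value and counts as a hit.

The other bond starts from C9-S6 measuring 1.87 Å at the reactant end of the path, and the saddle point has C9-S6 measuring 2.40 Å at the transition state. The forecast of 2.50 Å for C9-S6 is 0.10 Å longer than the calculated value and counts as a hit.

Bond orders are Wiberg bond orders in the IAO basis and charges are IAO charges, at B3LYP-D3(BJ)/def2-SVP. How far have the bonds come at the saddle point? The two bonds to sulfur show a C7-S6 bond order of 0.40 at the transition state and a C9-S6 bond order of 0.30. The carbon chain at that point has a C7-C5 bond order of 1.35, a C3-C9 bond order of 1.38 and a C5-C3 bond order of 1.50. In terms of progress, C7-S6 stands at 48% of its change in bond order, and C9-S6 stands at 59% of its change in bond order. On average the two breaking bonds stand at 53% of their change in bond order, and the step has a synchronicity of 0.89 at the transition state. The blind forecast that the transition state would be central holds: this is a central transition state.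

That leaves the energy. Unless something else is named, an energy here is an electronic energy at ωB97M-V/def2-TZVP on geometries from B3LYP-D3(BJ)/def2-SVP in the gas phase, and a barrier is counted from the minimum at the reactant end of the path. For the whole step the calculation has a 13.1 kcal/mol reaction energy in electronic energy between the minima at the two ends of the path at ωB97M-V/def2-TZVP//B3LYP-D3(BJ)/def2-SVP in the gas phase. The answer to the question of height is a 31.8 kcal/mol barrier in electronic energy above the minimum at the reactant end of the path at ωB97M-V/def2-TZVP//B3LYP-D3(BJ)/def2-SVP in the gas phase. The blind forecast of 34.0 kcal/mol for the barrier in electronic energy above the minimum at the reactant end of the path at ωB97M-V/def2-TZVP//B3LYP-D3(BJ)/def2-SVP in the gas phase lies 2.2 kcal/mol over the calculated value.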